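Take `CO/[CH:4]=[N:8]\C[CH:3]=[O:1]>>CO[CH:4]1[O:1][CH:3]2C[N:8]21` and ask which bonds have to be made: C3-N8 forms and C4-O1 forms, while C3-O1 drops to a single bond and C4-N8 drops to a single bond. What changes in this step is this: a carbon-nitrogen bond forms, a carbon-oxygen bond forms, a carbon-nitrogen double bond becomes a single bond and a carbon-oxygen double bond becomes a single bond; the class of this step holds steps that start from one molecule, taken from two public data sets and computed anew, that share one pattern of such changes with it. In the steps of one class the same bonds change and the same ones share an atom; the members have at most 8 non-hydrogen atoms.

What do you have in front of you? One open chain, `CO/[CH:4]=[N:8]\C[CH:3]=[O:1]`, holding two double bonds. At one end stands an aldehyde group: C3 carries one hydrogen and is double-bonded to O1. A methylene group links C3 to N8, the nitrogen of the other double bond. And what sits at C4, the carbon on the far side of that nitrogen? One hydrogen and a methoxy group. N8 carries no hydrogen. At the saddle point the reacting atoms form a ring of four atoms. What comes out? The product, `CO[CH:4]1[O:1][CH:3]2C[N:8]21`, has two fused rings: a four-membered ring running through C3, O1, C4 and N8, and a three-membered ring made of C3, N8 and the methylene carbon. The new bond C3-N8 is the edge that the two rings share. C3 now bears a hydrogen, O1, N8 and the methylene carbon, and C4 bears a hydrogen, the methoxy oxygen, O1 and N8.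

Gas phase, electronic energies, barriers from the minimum at the reactant end of the path; the geometries come from B3LYP-D3(BJ)/def2-SVP. At M06-2X/def2-TZVP this step's barrier is 66.7 kcal/mol, at ωB97M-V/def2-TZVP 65.0 kcal/mol: a move by -1.7 kcal/mol. In its class, 36 steps computed alike, the same change comes to -1.5 kcal/mol in the median and to between -2.5 kcal/mol and -0.4 kcal/mol in eight of ten: this step lies inside that span. What carries over to a next step computed alike is the barrier at M06-2X/def2-TZVP plus the class's median, with an allowance of 1.1 kcal/mol, as an estimate of the barrier at ωB97M-V/def2-TZVP: of the steps counted, eight of ten or more bear that out. If nothing is added, this step's barrier at M06-2X/def2-TZVP is 1.7 kcal/mol off the one at ωB97M-V/def2-TZVP; once the median is added the distance is 0.2 kcal/mol (the sum: 65.2 kcal/mol): within the allowance. This step is itself among the 36 steps counted.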